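Two things catch the eye in `C=[C:4](C[CH:8]=[C:3]=N)[O:7]C>>[H]/N=[C:3](\[O:7]C)[CH:8]1C[C:4]1=C`: C4 carries a methoxy oxygen, O7, and a methylene end, while C8 is the hydrogen-bearing end of a ketenimine whose central carbon is C3. Sorted by what happens to the bonds, this step stands with steps that start from one molecule, from a public data set, recomputed alike, in which likewise a carbon-carbon bond forms, a carbon-oxygen bond forms, a carbon-oxygen bond breaks and a carbon-carbon double bond becomes a single bond. In the steps of one class the same bonds change and the same ones share an atom; the members have at most 10 non-hydrogen atoms. The reactant is one open chain, with an enol ether at one end, C4 being its substituted alkene carbon, and a ketenimine at the other, its nitrogen bearing a hydrogen. One methylene carbon links C4 to C8. In the step the C4-O7 bond breaks and the O7-C3 bond forms, so the methoxy group passes from C4 to C3. The C4-C8 bond forms in the same step, and C8-C3 drops to a single bond. At the saddle point C4, O7, C3 and C8 form a ring of four atoms. The product is a methylenecyclopropane: C4, C8 and the linking methylene carbon make a new three-membered carbon ring. C4 now bears the exocyclic methylene and no oxygen, C8 bears C3 as a ring substituent, and C3 is the carbon of a methyl imidate, with the methoxy group and a doubly bonded nitrogen carrying its hydrogen. Both barriers are electronic energies in the gas phase, counted from the minimum at the reactant end of the path, on geometries from B3LYP-D3(BJ)/def2-SVP. +2.9 kcal/mol: by so much this step's barrier moves from B3LYP-D3(BJ)/def2-SVP, 64.0 kcal/mol, to ωB97M-V/def2-TZVP, 66.9 kcal/mol. In its class, 125 steps computed alike, the same change comes to +0.1 kcal/mol in the median and to between -1.9 kcal/mol and +3.1 kcal/mol in eight of ten: this step lies inside that span. A small median move, +0.1 kcal/mol: the allowance is what to mind; for a next step of this class computed alike, add the class's median to its barrier at B3LYP-D3(BJ)/def2-SVP and allow 3.0 kcal/mol either way for the barrier at ωB97M-V/def2-TZVP: eight of ten or more of the counted steps lay inside. With nothing added this step's barriers at B3LYP-D3(BJ)/def2-SVP and at ωB97M-V/def2-TZVP lie 2.9 kcal/mol apart; the sum with the median, 64.1 kcal/mol, is 2.8 kcal/mol off, within the allowance. This step is one of the 125 steps counted.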